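How hard is this step, and what does its transition state look like: `C[C@:9]1([CH:7]=O)[CH:3]=[CH:8][CH:4]=[C:6]1c1ccccn1>>C[C:9]1=[CH:3][CH:8]=[CH:4][C@@:6]1(c1ccccn1)[CH:7]=O`?

Let me begin with what the forecaster could see, and what it could not. It had the two structures, the bonds that change, the level, the medium and the question. It had no number from the calculation. Everything it said rested on the drawings.

You can read the same drawings yourself. In the reactant the five-membered ring holds C9, C3, C8, C4 and C6. C9 is the saturated ring carbon: it carries the methyl group and the formyl carbon C7, and it is bonded to C6. C6 carries the pyridyl group and stands in a double bond to C4, while C3 and C8 share the other ring double bond. In the product C7 sits on C6, which is now the saturated ring carbon and still has the pyridyl group, and C9 keeps its methyl group. So C7-C6 forms and C7-C9 breaks. Around the ring, C9-C3 rises to a double bond and C4-C8 rises to a double bond, while C6-C4 drops to a single bond and C8-C3 drops to a single bond.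

The step drawn here, read from left to right, is a [1,5]-sigmatropic shift of an acyl group around a cyclopentadiene ring.

Now the forecast. The forecaster pictured C7 bridging C9 and C6 at the transition state. The forecaster reasoned that the carbonyl pi system of the formyl group would ease the migration. The forecaster argued that the pyridyl group would lose its conjugation with the diene once C6 was saturated. The methyl group on its new double bond should make up for this only weakly. The forecaster concluded that the product should lie above the reactant and that this should push the barrier up. The forecaster judged that the transition state should be late and that C7-C6 should be a little shorter than C7-C9 there. The forecaster concluded with one expected figure for the barrier and one for each partial bond.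

Turn now to the calculation. The path has a single stage.

Take the bond that breaks. The optimised reactant has a C7-C9 distance of 1.55 Å at the reactant end of the path, and the saddle point has a C7-C9 distance of 1.94 Å at the transition state. The forecast of 2.18 Å for C7-C9 was 0.24 Å too long.

On the bond that forms, the saddle point has a C7-C6 distance of 1.90 Å, and the product end brings a C7-C6 distance of 1.56 Å at the product end of the path. The blind forecast of 2.03 Å for C7-C6 at the transition state was 0.13 Å too long, which counts as a hit. C7-C9 at the transition state, 1.94 Å, is longer than C7-C6, 1.90 Å.

Next comes the height of the climb, and with it a convention: unless something else is named, barriers are counted from the reactant at its lowest located minimum and given in electronic energy, in the gas phase, at ωB97M-V/def2-TZVP//B3LYP-D3(BJ)/def2-SVP. Does the medium move that height? The barrier, counted from the reactant at its lowest located minimum, moves by 0.9 kcal/mol on the way from the gas phase into the SMD (solvation model based on density) continuum model of acetonitrile, at B3LYP-D3(BJ)/def2-SVP, in electronic energy: the two values count as about the same. The barrier, counted from the reactant at its lowest located minimum, moves by 0.7 kcal/mol on the way from the gas phase into the SMD (solvation model based on density) continuum model of toluene, at B3LYP-D3(BJ)/def2-SVP, in electronic energy: the two values count as about the same.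

Now the choice of functional and basis set. The barrier in electronic energy above the reactant at its lowest located minimum in the gas phase, always with the saddle point and the minima on both sides as optimised at B3LYP-D3(BJ)/def2-SVP, comes to 17.8 kcal/mol at B3LYP-D3(BJ)/def2-SVP, 18.2 kcal/mol at B3LYP-D3(BJ)/6-31G(d), 18.9 kcal/mol at ωB97X-D/6-311+G(d,p), 18.4 kcal/mol at ωB97X-D/def2-TZVP and 18.0 kcal/mol at ωB97M-V/def2-TZVP. The blind forecast of 24.0 kcal/mol for the barrier in electronic energy above the reactant at its lowest located minimum at ωB97M-V/def2-TZVP//B3LYP-D3(BJ)/def2-SVP in the gas phase was 6.0 kcal/mol too high.

For the step as a whole, the calculation arrives at a 4.4 kcal/mol reaction energy between the reactant and the product, each at its lowest located minimum, in electronic energy at ωB97M-V/def2-TZVP//B3LYP-D3(BJ)/def2-SVP in the gas phase.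

That leaves the look of the transition state. To read it we need two measures: the charges are IAO charges and the bond orders are of Wiberg's kind, in the IAO basis, at B3LYP-D3(BJ)/def2-SVP. The migrating carbon carries 0.28 e on C7 at the reactant end of the path, and then 0.27 e on C7 at the transition state. The ring carbon it leaves has -0.01 e on C9 at the reactant end of the path, and then 0.03 e on C9 at the transition state. The ring carbon it reaches has -0.01 e on C6 at the reactant end of the path, and then -0.02 e on C6 at the transition state.

The saddle point has C7-C6 with a bond order of 0.42 and C7-C9 with a bond order of 0.38. Two of the ring bonds come with C9-C3 with a bond order of 1.33 and C4-C8 with a bond order of 1.48. The other two ring bonds come with C6-C4 with a bond order of 1.25 and C8-C3 with a bond order of 1.39.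

Measured against the whole path, C7-C6 stands at 47% of its change in bond order. In the same way, C7-C9 stands at 60% of its change in bond order. The two forming and breaking bonds have made 54% of their change in bond order on average. The blind forecast that the transition state would be late does not hold: the transition state is central.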